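How far is the barrier of this step corrected, and what margin do I keep on a further step of its class?

Start from the drawing, `C[C@@:3]12C[C@@H](C(F)(F)C(F)(F)F)[C@@H:1]([CH:2]=[N:6]1)[N:8]=[N:9]2>>C[C:3]1=[N:6][CH:2]=[CH:1][C@H](C(F)(F)C(F)(F)F)C1.[N:8]#[N:9]`. C3 bears a methyl group, C1 and C2 bear one hydrogen each, and the pentafluoroethyl group sits on the ring carbon next to C1, with a ring methylene between that carbon and C3. The three nitrogens bear no hydrogen and no formal charge. The step drawn here, read from left to right, is a retro-Diels-Alder loss of dinitrogen from the bridged adduct of an azine and an alkene or allene.

The reactant is bicyclic, with C3 and C1 as its two bridgeheads. Three bridges of two atoms each span them: N9 on C3 and N8 on C1, joined by a double bond; N6 on C3 and C2 on C1, also joined by a double bond; and the methylene with its neighbour that carries the pentafluoroethyl group. Each pair of bridges makes a six-membered ring. Two bonds break, C3-N9 and N8-C1, and N8 and N9 become dinitrogen, where N9-N8 rises to a triple bond. The remaining molecule is a single six-membered ring of five carbons and N6: C3-N6 rises to a double bond, C2-N6 drops to a single bond and C1-C2 rises to a double bond.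

Both barriers start from the reactant at its lowest located minimum; B3LYP-D3(BJ)/def2-SVP, gas phase, is the level of geometries, harmonic frequencies and energies alike; in this class one molecule passes through the saddle point. Vibrations keep half a quantum each even at absolute zero: the zero-point energy; its change on the way to the saddle point goes into the barrier. This step shows 7.0 kcal/mol as electronic barrier and 5.1 kcal/mol with zero-point energy, hence a correction of -1.9 kcal/mol. Four in five of 562 counted steps of the class show a correction from -2.0 kcal/mol to -1.7 kcal/mol, median -1.9 kcal/mol; this step's correction lies inside that range. On a further step of the class take 1.9 kcal/mol off the electronic barrier and keep a margin of 0.2 kcal/mol: that held in at least four of five counted steps. 7.0 kcal/mol less 1.9 kcal/mol leaves 5.1 kcal/mol; computed: 5.1 kcal/mol; the gap, 0.0 kcal/mol, lies inside the margin.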